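Bonds to make and break in `C/[N:6]=[CH:3]/[C:5](F)=[N+:1]=[N-:4]>>C[n:6]1[cH:3][c:5](F)[n:1][n:4]1`: N6-N4 forms, and no atom pair comes apart. The step drawn here, read from left to right, is a ring closure of an alpha-diazoimine to a 1,2,3-triazole.

The left side is an open chain. A methyl group sits on N6, N6 is double-bonded to C3, C3 carries one hydrogen and is single-bonded to C5, C5 carries fluorine and is double-bonded to N1, and N1 is double-bonded to N4. N1 has the formal plus charge; N4, the end nitrogen of the diazo group, has the formal minus charge. The right side is a five-membered ring of N6, C3, C5, N1 and N4 with no formal charges, and N6 is now bonded to three atoms: the methyl carbon, C3 and N4. With localised bonds written into the ring, N6-C3 and C5-N1 each drop to a single bond and C3-C5 rises to a double bond.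

All energies are electronic energies in the gas phase; both levels are run on one set of geometries, from B3LYP-D3(BJ)/def2-SVP; reaction energies are differences between the reactant and the product, each at its lowest located minimum. This step's reaction energy reads -32.1 kcal/mol at B3LYP-D3(BJ)/def2-SVP and -29.8 kcal/mol at B3LYP-D3(BJ)/def2-TZVP; that is a shift of +2.3 kcal/mol. Within the class, over 92 counted steps, shifts run from +1.9 kcal/mol to +2.8 kcal/mol in eight cases of ten, with a median of +2.3 kcal/mol; this step, one of those counted, lies inside that span. Given a further step of the class, the estimate of the reaction energy at B3LYP-D3(BJ)/def2-TZVP is the value at B3LYP-D3(BJ)/def2-SVP plus 2.3 kcal/mol, give or take 0.5 kcal/mol (how far the span above reaches from its median); it is the shift's spread that the margin measures: how near either level comes to the true value is another matter. Worked on this step, -32.1 kcal/mol plus 2.3 kcal/mol makes -29.8 kcal/mol: the value at B3LYP-D3(BJ)/def2-TZVP, to the tenth.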